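Which bonds change in the step `S1[C@H](N(C(c2ccc3c(sc(n3)-c3c(cc(cc3)CN3C[CH:3]C3)F)c2)=O)CC1)CC.N#C[CH:9]=[CH2:4]>>c1cc(c(cc1CN1C[CH:3]([CH2:4][CH:9]C#N)C1)F)-c1sc2cc(ccc2n1)C(N1[C@@H](SCC1)CC)=O`, and how high is its barrier?

One bond has to be made, C3-C4, and none has to be broken as drawn. C4-C9 drops to a single bond. As drawn, the step is an addition of a carbon radical to an alkene that carries an acceptor group.

The substrate holds a four-membered ring of one nitrogen and three carbons. A methylene group joins that nitrogen to a fluorinated benzene ring, which carries a benzothiazole and, through it, an amide of a five-membered ring containing sulfur and nitrogen. C3 is the ring carbon opposite the nitrogen: it is drawn as the radical carbon, with one hydrogen and two ring methylene groups as neighbours. In the acrylonitrile, C4 is the methylene end of the alkene, and C9 carries one hydrogen and the cyano group. In the product, C9 is drawn as the radical carbon, beside that cyano group, and C3 bears the new side chain.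

How far apart are C3 and C4 at the saddle, and how long is C4-C9 there? The acrylonitrile has C4-C9 at 1.33 Å in the path's first minimum. The transition state shows C3-C4 measuring 2.33 Å at the saddle and a C4-C9 distance of 1.35 Å in the transition structure. The product has a C3-C4 distance of 1.53 Å at the product end of the path and a C4-C9 distance of 1.49 Å at the end of the path.

What is the barrier, and where does the step finish? For the energies, the scale is gas-phase electronic energy, from the complex of both partners. Both geometries and energies were obtained with a neural network potential, OrbMol v2. The addition of C3 to C4 has a 3.9 kcal/mol barrier. The whole step comes out with a -33.2 kcal/mol reaction energy, from start to end of the path. The start is one located arrangement of the partners, in one conformer, which need not be the lowest. The potential approximates ωB97M-V in def2-TZVPD.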